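`C/[N:7]=[N+:3](\C)[N-:2]C(=O)CC#N.[CH:1]#[CH:6]>>C[N:7]1[N:3](C)[N:2](C(=O)CC#N)[CH:6]=[CH:1]1`

`C/[N:7]=[N+:3](\C)[N-:2]C(=O)C(F)F.[CH:1]#[CH:6]>>C[N:7]1[N:3](C)[N:2](C(=O)C(F)F)[CH:6]=[CH:1]1`

The pair shown is made of two reactions of a single class: from left to right as drawn, a 1,3-dipolar cycloaddition of an azimine to an alkyne each time.

One group separates the two reactions: the carbonyl carbon on N2 carries a methylene bearing a cyano group in the cyanomethyl member, and a carbon bearing two fluorines and a hydrogen in the difluoromethyl member. On the left-hand side of each reaction stand two molecules. One is the open-chain azimine, with N7 double-bonded to N3, a positive charge on N3 and a negative charge on N2. The other is the alkyne, whose two carbons are C1 and C6. On the right-hand side stands one neutral molecule, a five-membered ring made up of N7, N3, N2, C6 and C1. The ring has two bonds that the left-hand side lacks: N7-C1 and N2-C6. N7-N3 drops to a single bond, and the C1-C6 triple bond is drawn as a double bond on the right. No bond is lost outright in the drawing. The changed group stands in the same place on both sides. It is bonded to the carbonyl carbon, and that carbon is bonded to N2, so the group sits two bonds from N2 and further off from N7, N3, C1 and C6.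

Right-hand side less left-hand side, taken between the separate, relaxed molecules of the two sides: that is either member's reaction energy; lower means further towards the negative; at 1.0 kcal/mol or less apart, two reaction energies are too close to call; gas phase and electronic energy are common to the four reaction energies; the structures of reactants and products were optimised once, at B3LYP-D3(BJ)/def2-SVP, and both levels use them. Taken at B3LYP/def2-SVP, the reaction energy is -59.1 kcal/mol in the cyanomethyl member's case and -60.3 kcal/mol in the difluoromethyl member's; the two differ by 1.2 kcal/mol, with the difluoromethyl member the lower. At B3LYP-D3(BJ)/def2-SVP the reaction energy of the cyanomethyl member is -63.5 kcal/mol and that of the difluoromethyl member -66.0 kcal/mol: a difference of 2.5 kcal/mol, and the difluoromethyl member lies lower. On paper, the difluoromethyl member's reaction forwards and the cyanomethyl member's backwards add up to an exchange, whose energy is the difluoromethyl member's reaction energy less the cyanomethyl member's. Between B3LYP/def2-SVP and B3LYP-D3(BJ)/def2-SVP the shifts in reaction energy are -4.4 kcal/mol for the cyanomethyl member, -5.7 kcal/mol for the difluoromethyl member; with its sign, the difference is -1.2 kcal/mol before and -2.5 kcal/mol after the change, 1.3 kcal/mol apart. For this class the count runs over 570 pairs, which draw on 377 reactions: by size, reaction energies shift by 8.0 kcal/mol in the median and differences change by 0.4 kcal/mol; eight in ten differences change by no more than 0.9 kcal/mol; 460 pairs can be ranked at B3LYP/def2-SVP, and at B3LYP-D3(BJ)/def2-SVP the ranking is unchanged in 424, reversed in none and lost, as too close, in 36; that count includes this pair. If a further pair from the class is to be judged, the difference at B3LYP/def2-SVP is kept as the estimate at B3LYP-D3(BJ)/def2-SVP, with 0.9 kcal/mol either way covering eight cases out of ten; the lower member stays the lower in 424 of 460 pairs that can be ranked; one reaction energy alone shifts by 8.0 kcal/mol in the median, at least double the 0.4 kcal/mol of a difference; whether either level is right in itself, these counts do not say. This pair: a change of 1.3 kcal/mol in the difference, outside the 0.9 kcal/mol that covers eight pairs in ten; the difluoromethyl member stays the lower member, at B3LYP/def2-SVP and at B3LYP-D3(BJ)/def2-SVP.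

How often such an estimate holds was counted on some computed cases of the class; for further cases it may hold less often.

On the same geometries the more reliable ωB97M-V/def2-TZVP gives reaction energies of -61.7 kcal/mol for the cyanomethyl member and -62.3 kcal/mol for the difluoromethyl member. By those values the two reaction energies are too close to rank.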